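Let us begin with the bonds that change in `C[N:6]1[CH2:8][C:1](=[O:7])[CH2:5]1>>[O+:7]#[C-:1].C[N+:6]([CH2-:8])=[CH2:5]`. On the left we have a four-membered ring holding a ketone carbonyl and, across from it, a nitrogen that bears a methyl group. On the right stand carbon monoxide and an open fragment with a methylene on each side of the nitrogen. C8-C1 breaks and C1-C5 breaks. Keep in mind for the right-hand side that at the product end of the path the product molecules lie side by side in one complex.

In e, and in the order reactant end of the path, transition state, product end, the labelled atoms bear these IAO charges, at B3LYP-D3(BJ)/def2-SVP: C8 -0.20, -0.26, -0.37; C1 0.39, 0.14, 0.14; C5 -0.20, -0.26, -0.37; N6 -0.25, -0.05, 0.07; O7 -0.36, -0.28, -0.21. C1 is the carbonyl carbon of the ring, flanked by the two methylene groups and bonded to O7, and the largest shift toward negative charge among the labelled atoms on the way to the transition state is C1's: 0.25 e. N6 is the ring nitrogen with the methyl group, joined to both methylene carbons, and the largest shift toward positive charge among the labelled atoms on the way to the transition state is N6's: 0.20 e. By the transition state the larger part of the shift in charge on the labelled atoms has taken place.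

The Wiberg bond orders (IAO basis, at B3LYP-D3(BJ)/def2-SVP) of the bonds that change, again at the reactant end of the path, the transition state and the product end: C8-C1 0.95, 0.44, 0.06; C1-C5 0.95, 0.44, 0.06; N6-C8 1.00, 1.21, 1.38; C1-O7 1.94, 2.18, 2.44; N6-C5 1.00, 1.21, 1.38. The two ring bonds from the carbonyl carbon, C8-C1 and C1-C5, look alike in the drawing, each running to a methylene next to nitrogen. A synchronicity of 1 would mean that the bonds that form or break (C8-C1 and C1-C5) have all gone through the same share of their change in bond order at the transition state; it is 1.00, and the bonds that only change their order are not counted in it. The Wiberg orders of an atom's own changing bonds, summed at the reactant end of the path, then at the transition state, then at the product end: C1 (C8-C1, C1-C5 and C1-O7): 3.84, 3.06, 2.56, with a value at the transition state that is neither its lowest nor its highest by as much as 0.10; N6 (N6-C8 and N6-C5): 2.00, 2.42, 2.76, with a value at the transition state that is neither its lowest nor its highest by as much as 0.10. For the departure of carbon monoxide from the ring, our calculation gives a barrier of 41.2 kcal/mol in electronic energy above the minimum at the reactant end of the path at ωB97M-V/def2-TZVP//B3LYP-D3(BJ)/def2-SVP in the gas phase.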